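`C[N:1]=[O:4].C/C=C\[NH2:9]`

Two bonds have to be made, N1-N9 and O4-H9, and one bond, N9-H9, has to be broken. The partners are the nitroso compound `C[N:1]=[O:4]` and the enamine `C/C=C\[NH2:9]`, and the product is `C/C=C\[NH:9][N:1](C)[OH:4]`. In the drawn structures N1 and O4 share a double bond at the start, and N1-O4 drops to a single bond in the product.

What do these changes mean for the atoms involved? N9 gives up H9 and binds N1. O4, the neighbour of N1, takes up H9. The four reacting atoms N1, O4, H9 and N9 are thus linked in a closed loop, and at the transition state they form a ring of four atoms. The methyl group on N1 and the propenyl chain on N9 keep their bonds as drawn.

Three things are open. Does the nitrogen-nitrogen bond change in the same part of the path as the transfer of H9? Where on the path does the transition state lie? How high is the barrier?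

Some conventions are needed for the walk along the path. For the bonds, by bond order is meant the Wiberg bond order in the IAO basis, by charge the IAO charge. For the energies, what follows is electronic energy at B3LYP-D3(BJ)/def2-SVP in the gas phase wherever nothing else is named, with each barrier counted from the complex of the two partners.

Where do the four ring atoms stand near the reactant end? The things to look at are the gap from N1 to N9, the gap from O4 to H9, and the bond that still holds H9 on N9. In the calculation, 5% into the stretch of the path in which the bonds change, the electronic energy at B3LYP-D3(BJ)/def2-SVP in the gas phase stands at 14.1 kcal/mol above the complex of the two partners; N1-N9 is 2.13 Å long (bond order 0.18), O4-H9 is 2.13 Å long (0.01), N9-H9 is 1.02 Å long (0.89).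

Which of the changes comes next? The question concerns the nitrogen-nitrogen contact on one side and the two bonds of H9 on the other. As for the new bond to oxygen, along the path N1-N9 changes before O4-H9. As for the bond that is to be given up, along the path N9-H9 lags behind N1-N9.

Where is the top of the path? According to the computed profile, the transition state lies at 62% of the stretch of the path in which the bonds change. What do the ring atoms look like there, with H9 placed between N9 and O4? At that place, 62% into the stretch of the path in which the bonds change, the electronic energy at B3LYP-D3(BJ)/def2-SVP in the gas phase stands at 45.1 kcal/mol above the complex of the two partners; N1-N9 is 1.62 Å long (bond order 0.80), O4-H9 is 1.45 Å long (0.29), N9-H9 is 1.16 Å long (0.59).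

How high is the barrier, then? The path itself has a barrier in electronic energy above the complex of the two partners at B3LYP-D3(BJ)/def2-SVP in the gas phase that comes to 45.1 kcal/mol. A single-point energy on the same geometries yields a barrier in electronic energy above the complex of the two partners at ωB97M-V/def2-TZVP//B3LYP-D3(BJ)/def2-SVP in the gas phase that comes to 44.1 kcal/mol.

What remains is the product end. The things to look at are the length of the new link from N1 to N9, the place of the former H9 on O4, and its distance from N9. In the optimised path, 99% into the stretch of the path in which the bonds change, the electronic energy at B3LYP-D3(BJ)/def2-SVP in the gas phase stands at 4.5 kcal/mol above the complex of the two partners; N1-N9 is 1.44 Å long (bond order 0.99), O4-H9 is 0.98 Å long (0.82), N9-H9 is 2.01 Å long (0.05).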